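The reactant is `C[S@+:7]([CH2-:5])[CH2:3][CH2:9]c1ccccc1F`. Sulfur S7 carries a formal positive charge and is bonded to three carbons: a methyl group, the methylene carbon C5 with its formal negative charge, and the methylene carbon C3. C3 is bonded to C9, so S7 and C9 stand one carbon apart. C9 bears the fluorophenyl ring and two hydrogens, and one of these is called H9 here. The fluorine sits on the ring carbon next to the one joined to C9.

The step as drawn is `C[S@+:7]([CH2-:5])[CH2:3][CH2:9]c1ccccc1F>>C[S:7][CH3:5].Fc1ccccc1[CH:9]=[CH2:3]`. On the right stand a neutral sulfide, in which S7 keeps its methyl group and C5, and an alkene, in which C9 and C3 are joined by a double bond with the fluorophenyl ring still on C9. Comparing the two sides, H9-C5 forms, H9-C9 breaks and C3-S7 breaks. C9-C3 rises to a double bond. C5 carries the former H9 in the sulfide and is a methyl group there.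

As drawn, from left to right, this step is an alpha',beta elimination of a free sulfonium ylide over five centres, the ylide carbon taking the beta hydrogen, giving an alkene and a sulfide.

The drawing shows the two ends and leaves the path between them open. Two conventions hold for that path. The level is B3LYP-D3(BJ)/def2-SVP in the gas phase and the energies are given in electronic energy, unless something else is named; a barrier is counted from the minimum at the reactant end of the path. The bond orders are of Wiberg's kind, in the IAO basis.

On the climb, look at H9 with its two partners C9 and C5, and at C3 with S7. At 24% of the stretch of the path in which the bonds change the electronic energy at B3LYP-D3(BJ)/def2-SVP in the gas phase is 6.4 kcal/mol above the minimum at the reactant end of the path, with H9-C5 at 1.93 Å (bond order 0.14), H9-C9 at 1.15 Å (0.79), C3-S7 at 2.13 Å (0.60).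

H9 is the one atom that two of the changing bonds share. Do H9-C9 and H9-C5 change together or one after the other? Along the path H9-C9 and H9-C5 change together. H9-C5 is half changed at 44% of the stretch of the path in which the bonds change, and H9-C9 is half changed at 44% of that stretch. Along the path the bonds change in one stage.

The saddle point comes next. Where does the transition state lie? The transition state lies at 38% of the stretch of the path in which the bonds change.

How high is it? The calculation gives an 8.3 kcal/mol barrier in electronic energy above the minimum at the reactant end of the path at B3LYP-D3(BJ)/def2-SVP in the gas phase. Next to it stands a 15.6 kcal/mol barrier in electronic energy above the minimum at the reactant end of the path at ωB97M-V/def2-TZVP//B3LYP-D3(BJ)/def2-SVP in the gas phase.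

How far have the bonds changed at that saddle point? The three forming and breaking bonds have made 32% of their change in bond order at the transition state, on average: by that measure (under 40% early, over 60% late) it is early; where it lies on the way, in per cent of the stretch, is another measure.

Of the two bonds at H9, which has come further at the transition state? H9-C9 and H9-C5 are about equally far along at the transition state.

Then look again at C3 and S7, and at H9 between C9 and C5. At 97% of the stretch of the path in which the bonds change the electronic energy at B3LYP-D3(BJ)/def2-SVP in the gas phase is 29.2 kcal/mol below the minimum at the reactant end of the path, with H9-C5 at 1.10 Å (bond order 0.93), H9-C9 at 2.22 Å (0.02), C3-S7 at 2.71 Å (0.09). At 97% of that stretch the path is not yet at its end: the energy there lies 11.3 kcal/mol above the minimum at the product end of the path. The whole step comes to a -40.5 kcal/mol reaction energy in electronic energy between the minima at the two ends of the path at B3LYP-D3(BJ)/def2-SVP in the gas phase.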